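Question: in the reaction `C[C:4](C)=[S+:9][O-:6].Fc1cc(F)cc([C:2]#[CH:5])c1>>C[C:4]1(C)[S:9][O:6][CH:5]=[C:2]1c1cc(F)cc(F)c1`, which bonds change, between which atoms, and how high is the barrier?

The ring in which the bonds change at the saddle point has five atoms: C4, S9, O6, C5 and C2. As drawn, from left to right, this step is a 1,3-dipolar cycloaddition of a sulfine (a thiocarbonyl oxide) to an alkyne.

In the sulfine, C4 bears two methyl groups and is double-bonded to S9. S9 carries the formal positive charge and is singly bonded to O6, which carries the formal negative charge. C4 and O6 are the two ends of this three-atom chain, with S9 in the middle.

The alkyne is a terminal one. C5 bears a hydrogen, and C2 bears the aryl group, a phenyl ring with a fluorine atom on each meta position. C2 and C5 are joined by a triple bond.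

Two bonds form in this step, and each joins an end of the chain to an end of the alkyne. C4-C2 links the carbon with the two methyl groups to the alkyne carbon with the aryl group. O6-C5 links the oxygen to the alkyne carbon with the hydrogen. C4-S9 drops to a single bond, and C2-C5 drops to a double bond. S9-O6 is drawn as a single bond on both sides of the arrow. No bond breaks as drawn.

The product carries no formal charges. Its new ring contains a carbon-carbon double bond between C2 and C5: C4 now bears its two methyl groups, S9 and C2, while C5 bears O6 and its hydrogen.

In this class two molecules meet at the saddle point; level, geometries and harmonic frequencies: B3LYP-D3(BJ)/def2-SVP, gas phase; both barriers count from the separated molecules. Added here is the change in zero-point energy, the energy that a molecule's vibrations keep even at absolute zero. The barrier goes from 11.4 kcal/mol in electronic energy to 12.3 kcal/mol with zero-point energy: by +0.9 kcal/mol. 615 reactions of the class are counted: their median correction is +1.0 kcal/mol, and four of five run from +0.7 kcal/mol to +1.3 kcal/mol. A margin of 0.3 kcal/mol around the electronic barrier plus 1.0 kcal/mol took in at least four in five of these reactions: keep it for a further reaction. 11.4 kcal/mol plus 1.0 kcal/mol makes 12.4 kcal/mol; computed: 12.3 kcal/mol; the gap, 0.1 kcal/mol, lies inside the margin. A basis as small as def2-SVP describes oxidised sulfur poorly. On the same geometries the more reliable ωB97M-V/def2-TZVP gives this step an electronic barrier of 22.8 kcal/mol.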